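You asked: how high is the barrier of this step, when one saddle point can be quoted as several numbers?

Begin with the drawing: `C[Se@@:6](=[O:4])[C@H:3]1CC[CH2:9]1>>C[Se:6][OH:4].C1C[CH:9]=[CH:3]1`. Se6 carries a methyl group and the doubly bonded O4, and it sits on C3 of a four-membered carbon ring. C9, the ring neighbour of C3, carries H9. Reading across the arrow, the H9-O4 bond forms, the H9-C9 and C3-Se6 bonds break, Se6-O4 drops to a single bond, and C9-C3 rises to a double bond.

As drawn, from left to right, this step is a selenoxide syn elimination.

The forecaster reasoned that all these changes would run in one concerted step. The forecaster judged that a double bond in so small a ring would cost energy, and that part of this cost should already show at the saddle point. The forecaster reasoned that losing a weak C3-Se6 bond and gaining a strong H9-O4 bond should still pull the reaction forward. The reaction should therefore still release energy, though much of the usual gain would be eaten away.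

One convention comes first: unless something else is named, an energy here is an electronic energy at ωB97M-V/def2-TZVP on geometries from B3LYP-D3(BJ)/def2-SVP in the gas phase, and a barrier is counted from the reactant at its lowest located minimum. For the bare electronic count, the calculation gives a barrier of 30.1 kcal/mol in electronic energy above the reactant at its lowest located minimum at ωB97M-V/def2-TZVP//B3LYP-D3(BJ)/def2-SVP in the gas phase. The blind forecast of 22.0 kcal/mol for the barrier in electronic energy above the reactant at its lowest located minimum at ωB97M-V/def2-TZVP//B3LYP-D3(BJ)/def2-SVP in the gas phase was 8.1 kcal/mol too low.

Now walk through the kinds of energy, one at a time. Adding zero-point energy brings us to a barrier of 26.2 kcal/mol in electronic energy with zero-point energy above the reactant at its lowest located minimum at ωB97M-V/def2-TZVP//B3LYP-D3(BJ)/def2-SVP in the gas phase. The enthalpy of activation is the heat content of the saddle point minus that of the reactant, each with its vibrational and thermal energy included. For this kind of energy, the step has a barrier of 26.1 kcal/mol in enthalpy above the reactant at its lowest located minimum at ωB97M-V/def2-TZVP//B3LYP-D3(BJ)/def2-SVP in the gas phase. Free energy comes next, and the harmonic treatment gives a barrier of 26.1 kcal/mol in free energy (harmonic, 1 atm) above the reactant at its lowest located minimum at ωB97M-V/def2-TZVP//B3LYP-D3(BJ)/def2-SVP in the gas phase. Changing the standard state gives a barrier of 26.1 kcal/mol in free energy (harmonic, 1 M) above the reactant at its lowest located minimum at ωB97M-V/def2-TZVP//B3LYP-D3(BJ)/def2-SVP in the gas phase. Treating the low modes after Grimme yields a barrier of 26.1 kcal/mol in free energy (low modes after Grimme, 1 atm) above the reactant at its lowest located minimum at ωB97M-V/def2-TZVP//B3LYP-D3(BJ)/def2-SVP in the gas phase, and changing the standard state there yields a barrier of 26.1 kcal/mol in free energy (low modes after Grimme, 1 M) above the reactant at its lowest located minimum at ωB97M-V/def2-TZVP//B3LYP-D3(BJ)/def2-SVP in the gas phase.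

From where is all this counted? Each barrier so far starts at the reactant at its lowest located minimum. The minimum at the reactant end of the path is a starting point of its own, and counting from it yields a barrier of 29.0 kcal/mol in electronic energy above the minimum at the reactant end of the path at ωB97M-V/def2-TZVP//B3LYP-D3(BJ)/def2-SVP in the gas phase.

That leaves the question of where the step leads. The path has a 2.3 kcal/mol reaction energy in electronic energy between the minima at the two ends of the path at ωB97M-V/def2-TZVP//B3LYP-D3(BJ)/def2-SVP in the gas phase. The same two minima show a 0.2 kcal/mol reaction energy in electronic energy between the minima at the two ends of the path at B3LYP-D3(BJ)/def2-SVP in the gas phase. The two sides give an 8.5 kcal/mol reaction energy in electronic energy between the separate, relaxed molecules of the two sides at ωB97M-V/def2-TZVP//B3LYP-D3(BJ)/def2-SVP in the gas phase. The blind forecast of -8.0 kcal/mol for the reaction energy in electronic energy between the separate, relaxed molecules of the two sides at ωB97M-V/def2-TZVP//B3LYP-D3(BJ)/def2-SVP in the gas phase was 16.5 kcal/mol too low.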